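The starting molecule is an alkene with an amino group on each of its two carbons; one alkene carbon also carries a quaternary carbon bearing two methyl groups and a methoxy group. In the product the methoxy oxygen sits at the other end of the three-carbon chain.

`C[O:7][C:8](C)(C)/[C:4](N)=[CH:5]/N>>C[O:7][CH:5](N)[C:4](N)=[C:8](C)C`

C5-O7 forms and C8-O7 breaks, and the reacting atoms make a ring of four atoms at the transition state.

Atom by atom, the IAO charge, at B3LYP-D3(BJ)/def2-SVP, in e at the reactant end of the path, then at the transition state, then at the product end: C5 -0.04, 0.10, 0.18; C4 0.00, 0.03, 0.09; C8 0.22, 0.15, -0.06; O7 -0.41, -0.68, -0.41.

O7 is the methoxy oxygen, which keeps its methyl group on both sides of the drawing, and at the transition state O7 is more negative than at the reactant end of the path, by 0.27 e, and than at the product end, by 0.27 e. C5 is the alkene carbon that carries one hydrogen and an amino group, the place where the oxygen ends up, and among the labelled atoms C5 has become more positive by 0.14 e on the way to the transition state, more than any other. Taken together, the labelled atoms bear more charge, whatever its sign, at the transition state than at either end of the path.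

Again reactant end, transition state, product end of the path: the Wiberg orders (IAO basis, at B3LYP-D3(BJ)/def2-SVP) of the bonds that change: C5-O7 0.01, 0.21, 0.90; C8-O7 0.90, 0.22, 0.01; C4-C5 1.73, 1.27, 0.97; C8-C4 0.97, 1.48, 1.73.

C8 is the carbon with the two methyl groups, the one the methoxy group leaves. For the two carbon-oxygen bonds, of the bonds that form or break, C8-O7, which breaks, has come furthest at the transition state, 77% of its change in bond order, and C5-O7, which forms, least, 23%.

The Wiberg orders of an atom's own changing bonds, summed at the reactant end of the path, then at the transition state, then at the product end: O7 (C5-O7 and C8-O7): 0.91, 0.43, 0.91, with its lowest value at the transition state; C5 (C5-O7 and C4-C5): 1.74, 1.48, 1.87, with its lowest value at the transition state.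

Lowest at the transition state, by 0.10 or more against both ends, in 95, neither lowest nor highest by that much in 5, highest in 0: that is how the sum of the orders of an atom's changing bonds stands in every 100 labelled atoms, in the steps computed for this set as this one was, that have two or more such bonds and are more negative at the transition state than at either end of the path; O7 is among the 95 with the lowest sum at the transition state.

For this move of the methoxy group from one end of the chain to the other, the calculation gives a 51.2 kcal/mol barrier in electronic energy above the minimum at the reactant end of the path at ωB97M-V/def2-TZVP//B3LYP-D3(BJ)/def2-SVP in the gas phase.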